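Which groups sit on the reacting atoms, and on the atoms next to them, in `CC[N+:7](=[CH2:1])[C-:3](C#N)[C:5](C(C)(C)C)=[O:8]>>CC[N:7]1[CH2:1][O:8][C:5](C(C)(C)C)=[C:3]1C#N`?

The step drawn here, read from left to right, is a ring closure of an acyl azomethine ylide to a 4-oxazoline.

On the left stands an open chain of five atoms, C1, N7, C3, C5 and O8, with no ring anywhere in the molecule. C1 is a methylene end, with two hydrogens, joined by a double bond to N7. N7 bears the positive formal charge and an ethyl group. C3 bears the negative formal charge and a cyano group, and its neighbour C5 bears a tert-butyl group and a double bond to O8, the carbonyl oxygen.

What stands on the right? The product is a molecule with no formal charges and one five-membered ring, and the five chain atoms are its ring atoms.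

Which bond is new? C1-O8 forms, and it joins the two ends of the chain.

Which bonds are gone? No pair of bonded atoms is parted. Two double bonds are gone as double bonds: N7-C1 drops to a single bond, and C5-O8 drops to a single bond. In their place, C3-C5 rises to a double bond.

Geometries, harmonic frequencies and energies are all computed at B3LYP-D3(BJ)/def2-SVP in the gas phase; for both reaction energies the reactant side's energy is taken off the product side's: a difference between the reactant and the product, each at its lowest located minimum; throughout this class one molecule becomes another.

This step's reaction energy is -4.6 kcal/mol in electronic energy and -3.7 kcal/mol with zero-point energy: a correction of +0.9 kcal/mol.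

Zero-point energy is what vibrations hold even at absolute zero, and the correction is its change from the reactant side to the product side; no molecule is gained or lost here, so the correction reflects stiffer or softer vibrations, not more or fewer of them.

Class aside, over 17,607 computed steps in which one molecule becomes another, none larger than 26 non-hydrogen atoms, the median of the corrections is 0.0 kcal/mol and four in five fall between -0.9 kcal/mol and +1.9 kcal/mol; where no class is known, the rule by the count of molecules adds nothing to the electronic reaction energy; keep a margin of 1.9 kcal/mol.

Counting this class alone, 55 steps give a median correction of +1.1 kcal/mol, four in five between +0.9 kcal/mol and +1.3 kcal/mol; this step's own correction lies at the lower end of that range.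

Knowing the class sharpens the estimate: add 1.1 kcal/mol to the electronic reaction energy of a further step to reach the one with zero-point energy, margin 0.2 kcal/mol, and at least four in five of the counted corrections lie that near the median; the margins told here describe the correction's spread, not the reaction energy's accuracy.

This step by the count of molecules: -4.6 kcal/mol unchanged, against -3.7 kcal/mol from the calculation, a gap of 0.9 kcal/mol, inside the count's margin of 1.9 kcal/mol.

The class's rule, worked likewise: -4.6 kcal/mol plus 1.1 kcal/mol gives -3.5 kcal/mol, and that lies 0.2 kcal/mol from the computed -3.7 kcal/mol, inside the class's margin of 0.2 kcal/mol; on this step the class's rule is the closer of the two.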